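`COc1ccc([C:2]([O:9][CH2:6][CH:3]=[CH2:4])=[S:5])cc1>>COc1ccc([C:2](=[O:9])[S:5][CH2:4][CH:3]=[CH2:6])cc1`

`CC(C)[C:2]([O:9][CH2:6][CH:3]=[CH2:4])=[S:5]>>CC(C)[C:2](=[O:9])[S:5][CH2:4][CH:3]=[CH2:6]`

Taken from left to right as drawn, each of the two reactions is a [3,3] rearrangement of an O-allylic thiono compound to the S-allylic thiolo compound, drawn as one step.

The 4-methoxyphenyl member and the isopropyl member share one reacting core: C2, S5, O9 and the allyl chain made of C6, C3 and C4. Left-hand side, in both: C2 carries a carbon-sulfur double bond to S5 and a single bond to O9, O9 holds the chain through C6, and the chain's double bond lies between C3 and the terminal methylene C4. Right-hand side, in both: C2 carries a carbon-oxygen double bond to O9, S5 holds the chain through C4, and C6 is the terminal methylene. Bond ledger, for both reactions: S5-C4 forms and O9-C6 breaks. C2-O9 rises to a double bond, and S5-C2 drops to a single bond. C6-C3 rises to a double bond, and C3-C4 drops to a single bond. The one changed group is the substituent on C2. In the 4-methoxyphenyl member, a ring carbon is bound to C2, and the methoxy group stands on the ring carbon opposite it. In the isopropyl member, the central carbon of the isopropyl group is bound to C2. On each side of each reaction, the group sits directly on C2, an atom whose bonds change.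

Reaction energies are ranked with their signs, the more negative being the lower, and not ranked at 1.0 kcal/mol or less apart; reactants and products keep the structures optimised at B3LYP-D3(BJ)/def2-SVP, at whichever level their energy is computed; right-hand side less left-hand side, taken between the reactant and the product, each at its lowest located minimum: that is either member's reaction energy; the four reaction energies are electronic energies, computed for the gas phase.

The reaction energies at M06-2X/def2-TZVP are -10.7 kcal/mol (the 4-methoxyphenyl member) and -12.0 kcal/mol (the isopropyl member); the difference comes to 1.3 kcal/mol, and the lower value belongs to the isopropyl member.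

For the reaction energy at ωB97M-V/def2-TZVP the calculation returns -12.0 kcal/mol for the 4-methoxyphenyl member and -13.7 kcal/mol for the isopropyl member; the isopropyl member's reaction energy is the lower of the two, by 1.7 kcal/mol.

The difference, the isopropyl member's reaction energy less the 4-methoxyphenyl member's, is itself a reaction energy: that of a formal exchange, the isopropyl member's reaction run forwards and the 4-methoxyphenyl member's run backwards.

On going from M06-2X/def2-TZVP to ωB97M-V/def2-TZVP the reaction energy of the 4-methoxyphenyl member shifts by -1.3 kcal/mol, the one of the isopropyl member by -1.7 kcal/mol; the difference between the two changes by 0.4 kcal/mol, from -1.3 kcal/mol to -1.7 kcal/mol.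

The count for this class covers 155 pairs built from 135 reactions: the median sizes are 1.6 kcal/mol for the shift of a reaction energy and 0.2 kcal/mol for the change of a difference; in eight pairs out of ten the change stays at 0.5 kcal/mol or less; a lower member is named at M06-2X/def2-TZVP in 78 pairs; at ωB97M-V/def2-TZVP that member stays lower in 63, gives way in none, and the call is too close in 15; the pairs counted for the class include this pair.

In the case of one more pair from this class, take the difference at ωB97M-V/def2-TZVP to be its value at M06-2X/def2-TZVP: within 0.5 kcal/mol of that value eight times out of ten; in 63 of the 78 ranked pairs the lower member stays the same; one reaction energy alone shifts by 1.6 kcal/mol in the median, at least double the 0.2 kcal/mol of a difference; whether either level is right in itself, these counts do not say.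

For this pair the rule is off by 0.4 kcal/mol, a miss within the 0.5 kcal/mol that covers eight pairs in ten; at M06-2X/def2-TZVP as at ωB97M-V/def2-TZVP, the lower reaction energy belongs to the isopropyl member.

How often such an estimate holds was counted on some computed cases of the class; for further cases it may hold less often.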